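What sits on the reacting atoms in `c1ccc(-[c:1]2nc[cH:3][n:8][n:5]2)cc1.C[C:2]#[CH:4]>>C[c:2]1[cH:3]cn[c:1](-c2ccccc2)[cH:4]1.[N:8]#[N:5]`? The ring of `c1ccc(-[c:1]2nc[cH:3][n:8][n:5]2)cc1` has six atoms, three of them nitrogen. C1 carries the phenyl group and is bonded to N5 and to a further ring nitrogen. C3 carries a hydrogen and is bonded to N8 and to a ring carbon. N5 and N8 are bonded to each other. In `[CH:4]#[C:2]C`, C2 carries the methyl group and C4 carries a hydrogen.

Which bonds must change? Two bonds form, C1-C4 and C3-C2. Two break, C1-N5 and N8-C3. N5 and N8 leave as `N#N`. What is left is `Cc1ccnc(-c2ccccc2)c1`.

What kind of step is this?

As drawn, from left to right, this step is a Diels-Alder reaction of a triazine or pyridazine with an alkyne in which dinitrogen leaves in the same kinetic step.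

From the saddle point the path followed at this level leads down to the aromatic ring and N2 and passes the bicyclic adduct's geometry without stopping at a minimum.

What would one expect from the structures alone? The forecaster reasoned that the three ring nitrogens would lower the acceptor orbital energy of the ring. It thought that the phenyl group on C1 would stabilise the developing charge at the transition state. The forecaster assumed that the weakly donating methyl group on C2 would help slightly. The forecaster judged that an alkyne would be a poorer partner than an alkene because its linear geometry would have to bend at the transition state.

The forecaster expected the reaction to release energy. It reasoned that a pyridine ring would form from a less stable triazine. The forecaster argued that two strong carbon-carbon bonds would replace two carbon-nitrogen bonds. It also expected the departing dinitrogen to bring an exceptionally strong triple bond.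

How high is the barrier? The level is ωB97M-V/def2-TZVP//B3LYP-D3(BJ)/def2-SVP in the gas phase and the energies are given in electronic energy, unless something else is named; a barrier is counted from the separated molecules. The calculation finds a barrier in electronic energy above the separated molecules at ωB97M-V/def2-TZVP//B3LYP-D3(BJ)/def2-SVP in the gas phase that comes to 24.3 kcal/mol. The blind forecast of 33.0 kcal/mol for the barrier in electronic energy above the separated molecules at ωB97M-V/def2-TZVP//B3LYP-D3(BJ)/def2-SVP in the gas phase lies 8.7 kcal/mol over the calculated value.

What becomes of this number in other kinds of energy? Zero-point energy enters with a barrier in electronic energy with zero-point energy above the separated molecules at ωB97M-V/def2-TZVP//B3LYP-D3(BJ)/def2-SVP in the gas phase that comes to 25.3 kcal/mol. Enthalpy gives a barrier in enthalpy above the separated molecules at ωB97M-V/def2-TZVP//B3LYP-D3(BJ)/def2-SVP in the gas phase that comes to 24.5 kcal/mol. Free energy with harmonic vibrations brings a barrier in free energy (harmonic, 1 atm) above the separated molecules at ωB97M-V/def2-TZVP//B3LYP-D3(BJ)/def2-SVP in the gas phase that comes to 37.2 kcal/mol.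

What do the soft vibrations do? The treatment of low modes after Grimme gives each vibration an entropy between that of a harmonic oscillator and that of a free rotor, the closer to the rotor the softer the vibration, while zero-point energy and enthalpy stay harmonic. With that treatment the step has a barrier in free energy (low modes after Grimme, 1 atm) above the separated molecules at ωB97M-V/def2-TZVP//B3LYP-D3(BJ)/def2-SVP in the gas phase that comes to 37.6 kcal/mol.

What does the standard state do? With harmonic vibrations, the new standard state brings a barrier in free energy (harmonic, 1 M) above the separated molecules at ωB97M-V/def2-TZVP//B3LYP-D3(BJ)/def2-SVP in the gas phase that comes to 35.4 kcal/mol. With the Grimme treatment, it brings a barrier in free energy (low modes after Grimme, 1 M) above the separated molecules at ωB97M-V/def2-TZVP//B3LYP-D3(BJ)/def2-SVP in the gas phase that comes to 35.7 kcal/mol.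

Where does the step lead? The two sides show a reaction energy in electronic energy between the separate, relaxed molecules of the two sides at ωB97M-V/def2-TZVP//B3LYP-D3(BJ)/def2-SVP in the gas phase that comes to -98.0 kcal/mol. The path has a reaction energy in electronic energy between the minima at the two ends of the path at ωB97M-V/def2-TZVP//B3LYP-D3(BJ)/def2-SVP in the gas phase that comes to -95.4 kcal/mol. The same path also has a reaction energy in electronic energy between the minima at the two ends of the path at B3LYP-D3(BJ)/def2-SVP in the gas phase that comes to -92.0 kcal/mol. The blind forecast of -62.0 kcal/mol for the reaction energy in electronic energy between the separate, relaxed molecules of the two sides at ωB97M-V/def2-TZVP//B3LYP-D3(BJ)/def2-SVP in the gas phase lies 36.0 kcal/mol over the calculated value.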